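Look first at what is drawn on the board. The azide `CC[N:9]=[N+:4]=[N-:5]` is a chain of three nitrogens: N9 carries the ethyl group, N4 stands in the middle, and N5 at the other end carries no group at all. The other molecule, `CCC[C:6]#[C:2]C`, has a triple bond between C2 and C6. C2 carries a methyl group and C6 carries a propyl group. What does that leave open? Each end of the azide can bond to either end of the triple bond, and you can see at once that there are two ways to line the molecules up.

Take path 1 as drawn: `CC[N:9]=[N+:4]=[N-:5].CCC[C:6]#[C:2]C>>CCC[c:6]1[n:5][n:4][n:9](CC)[c:2]1C`. Here N9-C2 forms and N5-C6 forms, and the five-membered ring closes with the ethyl-bearing N9 next to the methyl-bearing C2. Now path 2: `CC[N:9]=[N+:4]=[N-:5].CCC[C:6]#[C:2]C>>CCC[c:6]1[n:9](CC)[n:4][n:5][c:2]1C`. Here N9-C6 forms and N5-C2 forms, and in the ring the ethyl-bearing N9 stands next to the propyl-bearing C6. You end up with `CCCc1nnn(CC)c1C` on path 1 and `CCCc1c(C)nnn1CC` on path 2, two rings with the same atoms and a different placing of the methyl and propyl groups.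

What would a forecaster make of this, with only the structures in hand? The forecaster reasoned that methyl and propyl would act almost alike on the two carbons. The forecaster thought that the ethyl group on N9 and the propyl group on C6 would be the two groups to keep apart. Path 1 should keep them apart across the forming ring, and path 2 should bring them side by side as N9-C6 forms. The forecaster judged that the propyl chain could rotate away and that the contact should still be felt. The forecaster expected that path 1 would have the lower barrier.

Unless something else is named, an energy here is an electronic energy at ωB97M-V/def2-TZVP on geometries from B3LYP-D3(BJ)/def2-SVP in the gas phase and a barrier is counted from the separated molecules. On the two barriers, the blind forecast that path 1 would have the lower barrier does not hold: the barrier in electronic energy above the separated molecules at ωB97M-V/def2-TZVP//B3LYP-D3(BJ)/def2-SVP in the gas phase on path 1, 21.0 kcal/mol, and that on path 2, 20.9 kcal/mol, are about the same.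

What do you find at the two saddle points? Bond orders are Wiberg bond orders in the IAO basis and charges are IAO charges, at B3LYP-D3(BJ)/def2-SVP. On each path the reacting atoms form a ring of five atoms at the transition state. Take path 1: N9-C2 has covered 20% of the way to its product bond order at the transition state of path 1, and N5-C6 has covered 22% of the way to its product bond order. N5-C6 and N9-C2 are about equally far along at the transition state of path 1. Turn to path 2: N9-C6 has covered 21% of the way to its product bond order at the transition state of path 2, and N5-C2 has covered 22% of the way to its product bond order. N5-C2 and N9-C6 are about equally far along at the transition state of path 2. How far has each path come overall? The transition state is early in both paths.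

Back to the barriers, then: how wide is the gap? The barrier in electronic energy above the separated molecules at ωB97M-V/def2-TZVP//B3LYP-D3(BJ)/def2-SVP in the gas phase of path 2 and that of path 1 lie 0.1 kcal/mol apart, which counts as about the same, and path 2 and path 1 lie too close to name a winner.

What about the charges at these saddle points? On the nitrogens, the two paths are about the same in the charge on N9 and the charge on N5, all at the transition state. The carbons swap partners between the paths: C2 meets N9 on path 1 and N5 on path 2, and C6 meets N5 on path 1 and N9 on path 2. Path 1 shows -0.03 e on C2 at the transition state of path 1 and -0.06 e on C6. Path 2 shows -0.04 e on C6 at the transition state of path 2 and -0.06 e on C2.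

And where do the two paths end? Set the two rings beside each other: the reaction energy in electronic energy between the separate, relaxed molecules of the two sides at ωB97M-V/def2-TZVP//B3LYP-D3(BJ)/def2-SVP in the gas phase on path 1, -74.0 kcal/mol, and that on path 2, -74.3 kcal/mol, are about the same. For a final comparison, go to the method behind the geometries, where the barrier in electronic energy above the separated molecules at B3LYP-D3(BJ)/def2-SVP in the gas phase on path 1, 15.4 kcal/mol, and that on path 2, 15.4 kcal/mol, are about the same.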